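`C=C/[CH:6]=[N+:3](\C)[CH2-:5].Br[C:8]#[CH:1]`

Five atoms make up the ring in which the bonds change: C6, N3 and C5 on one partner, C8 and C1 on the other. Drawn with labels on the reacting atoms, the step is `C=C/[CH:6]=[N+:3](\C)[CH2-:5].Br[C:8]#[CH:1]>>C=C[C@@H:6]1[N:3](C)[CH2:5][C:8](Br)=[CH:1]1`. As drawn, from left to right, this step is a 1,3-dipolar cycloaddition of an azomethine ylide to an alkyne.

On the one side, C6 carries a vinyl group and a hydrogen and is doubly bonded to N3. N3 bears a methyl group and the positive formal charge. The negative formal charge stands on C5, a methylene end bonded to N3. On the other side, C8 carries the bromine and C1 a hydrogen, with a triple bond between them.

Two bonds form, C6-C1 and C5-C8. C6-N3 drops to a single bond. C1-C8 stands as a double bond in the drawn product, with the bromine still on C8 and the vinyl group still on C6. N3 keeps its methyl group and lies between C6 and C5 in the five-membered ring of the drawn product, and both formal charges are gone. Each of the five ring atoms stays in that ring, and the product holds every atom of both partners. What the drawing leaves open is how the energy runs along the path.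

What follows is electronic energy at B3LYP-D3(BJ)/def2-SVP in the gas phase, with each barrier counted from the complex of the two partners, wherever nothing else is named. By bond order is meant the Wiberg bond order in the IAO basis. The pairs to watch are C6 with C1 and C5 with C8. 1% of the way along the stretch of the path in which the bonds change, the electronic energy at B3LYP-D3(BJ)/def2-SVP in the gas phase lies 1.4 kcal/mol above the complex of the two partners; C6-C1 measures 2.76 Å (bond order 0.06), C5-C8 measures 2.80 Å (0.07).

Where does the transition state lie? In the calculation, the transition state is reached at 18% of the stretch of the path in which the bonds change.

How do the bond orders place it? Early or late is judged here by the bond orders: on average the two forming bonds have come 15% of their way at the transition state (early under 40%, late over 60%), which makes it early; the place on the way, in per cent of the stretch, is a second measure.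

How high does the energy stand at the transition state? The calculation finds a barrier that comes to 2.6 kcal/mol above the complex of the two partners, in electronic energy at B3LYP-D3(BJ)/def2-SVP in the gas phase. Beside it stands a barrier that comes to 3.6 kcal/mol above the complex of the two partners, in electronic energy at ωB97M-V/def2-TZVP//B3LYP-D3(BJ)/def2-SVP in the gas phase.

The path has a single stage. The atoms to look at again are C6, C1, C5 and C8. 49% of the way along the stretch of the path in which the bonds change, the electronic energy at B3LYP-D3(BJ)/def2-SVP in the gas phase lies 10.5 kcal/mol below the complex of the two partners; C6-C1 measures 2.34 Å (bond order 0.44), C5-C8 measures 2.00 Å (0.64).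

From the point at 49% of that stretch the energy has 66.7 kcal/mol yet to fall to the minimum at the product end of the path. The step has a -77.2 kcal/mol reaction energy between the minima at the two ends of the path, in electronic energy at B3LYP-D3(BJ)/def2-SVP in the gas phase.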